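Which groups sit at the reacting atoms? The reaction as drawn is `C[C:4]#[CH:6].c1cncc([S:9][OH:2])c1>>C[C:4](=[CH2:6])[S@@:9](c1cccnc1)=[O:2]`. As drawn, from left to right, this step is a syn addition of a sulfenic acid to an alkyne over five centres, giving the vinyl sulfoxide.

The alkyne is propyne. Its inner carbon, C4, bears a methyl group, and its terminal carbon, C6, bears one hydrogen. In the sulfenic acid, S9 is bonded to a carbon of a pyridine ring, meta to the ring nitrogen, and to O2, which bears H2.

Which bonds change, and between which atoms? Two bonds form and one breaks. O2-H2 breaks, and C6-H2 forms at the terminal carbon. C4-S9 forms at the carbon with the methyl group. C6-C4 is triple in propyne and double in the product.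

What is new in the product? C6 is now a methylene end, with the former H2 as one of its two hydrogens. C4 now bears S9 beside its methyl group. S9 bears the pyridine ring, C4 and O2, its bond to oxygen is drawn double, and the drawing gives S9 a defined configuration.

Gas phase, electronic energies, barriers from the separated molecules; the geometries come from B3LYP-D3(BJ)/def2-SVP. Between B3LYP-D3(BJ)/def2-SVP and ωB97M-V/def2-TZVP this step's barrier moves by +6.0 kcal/mol: from 7.0 kcal/mol to 13.0 kcal/mol. Of its class 338 steps are computed alike: for them that move has a median of +6.1 kcal/mol, and eight of ten lie between +5.4 kcal/mol and +6.8 kcal/mol: this step lies inside that span. Take what B3LYP-D3(BJ)/def2-SVP gives for the barrier of a next step computed alike, add the class's median, and the result estimates the ωB97M-V/def2-TZVP barrier within an allowance of 0.7 kcal/mol: eight of ten or more of the steps counted came within the allowance. If nothing is added, this step's barrier at B3LYP-D3(BJ)/def2-SVP is 6.0 kcal/mol off the one at ωB97M-V/def2-TZVP; after the median is added the sum, 13.1 kcal/mol, stands 0.1 kcal/mol away, within the allowance. This step is one of the 338 steps counted.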